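How high is the barrier when this ring gives off dihydrogen, and which of the quoted numbers deserves that name? Let us begin with the structures: `C[C:9]1=[C:6](c2ccccn2)[CH2:4]O[CH2:1]1>>C[c:9]1[c:6](-c2ccccn2)[cH:4]o[cH:1]1.[H][H]`. The reactant ring has five members, one of them oxygen. That oxygen sits between C1 and C4, and each of these carbons carries a hydrogen that leaves, H1 on C1 and H4 on C4. The methyl group sits on C9, next to C1, and the pyridine ring sits on C6, next to C4. In the drawing, C4-H4 and C1-H1 break and H4-H1 forms.

The step drawn here, read from left to right, is a loss of dihydrogen from a five-membered ring (a 1,4-elimination across the ring).

The forecaster expected the methyl group and the pyridine ring to do little to the breaking bonds directly. It reasoned that trading two carbon-hydrogen bonds for one hydrogen-hydrogen bond and one carbon-carbon pi bond would be costly. The forecaster expected the new furan ring to repay only part of that cost, and it expected the step to end uphill. The forecaster pictured a tight saddle point with both hydrogens partly detached and the new bond partly formed. It judged that the weak pull of furan and the uphill balance should place the barrier above that of the all-carbon analogue, but this comparison is mistaken, since the five-membered analogue, a cyclopentene, gains no aromaticity at all to repay the cost.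

Energies are given in electronic energy at ωB97M-V/def2-TZVP//B3LYP-D3(BJ)/def2-SVP in the gas phase, unless something else is named, and a barrier is counted from the reactant at its lowest located minimum.

On this convention the saddle point sits at a 54.3 kcal/mol barrier in electronic energy above the reactant at its lowest located minimum at ωB97M-V/def2-TZVP//B3LYP-D3(BJ)/def2-SVP in the gas phase. The blind forecast of 55.0 kcal/mol for the barrier in electronic energy above the reactant at its lowest located minimum at ωB97M-V/def2-TZVP//B3LYP-D3(BJ)/def2-SVP in the gas phase came out 0.7 kcal/mol too high, which counts as a hit.

Now take the same saddle point through the other kinds of energy. Zero-point energy comes in with a 49.8 kcal/mol barrier in electronic energy with zero-point energy above the reactant at its lowest located minimum at ωB97M-V/def2-TZVP//B3LYP-D3(BJ)/def2-SVP in the gas phase. Enthalpy is the next kind, with a 49.3 kcal/mol barrier in enthalpy above the reactant at its lowest located minimum at ωB97M-V/def2-TZVP//B3LYP-D3(BJ)/def2-SVP in the gas phase. Free energy then brings a 50.3 kcal/mol barrier in free energy (harmonic, 1 atm) above the reactant at its lowest located minimum at ωB97M-V/def2-TZVP//B3LYP-D3(BJ)/def2-SVP in the gas phase.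

The treatment of low modes after Grimme gives each vibration an entropy between that of a harmonic oscillator and that of a free rotor, nearer the rotor the softer the vibration, and it keeps zero-point energy and enthalpy harmonic. That treatment yields a 50.3 kcal/mol barrier in free energy (low modes after Grimme, 1 atm) above the reactant at its lowest located minimum at ωB97M-V/def2-TZVP//B3LYP-D3(BJ)/def2-SVP in the gas phase. The standard state is the remaining switch, and there the calculation has a 50.3 kcal/mol barrier in free energy (harmonic, 1 M) above the reactant at its lowest located minimum at ωB97M-V/def2-TZVP//B3LYP-D3(BJ)/def2-SVP in the gas phase, beside a 50.3 kcal/mol barrier in free energy (low modes after Grimme, 1 M) above the reactant at its lowest located minimum at ωB97M-V/def2-TZVP//B3LYP-D3(BJ)/def2-SVP in the gas phase.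

Where does the count start? The minimum at the reactant end of the path is a starting point of its own, and the calculation counts from it a 54.4 kcal/mol barrier in electronic energy above the minimum at the reactant end of the path at ωB97M-V/def2-TZVP//B3LYP-D3(BJ)/def2-SVP in the gas phase.

Where does the step lead? The path ends with a 14.8 kcal/mol reaction energy in electronic energy between the minima at the two ends of the path at ωB97M-V/def2-TZVP//B3LYP-D3(BJ)/def2-SVP in the gas phase. The geometry level shows a 13.3 kcal/mol reaction energy in electronic energy between the minima at the two ends of the path at B3LYP-D3(BJ)/def2-SVP in the gas phase. The separated products show a 15.8 kcal/mol reaction energy in electronic energy between the separate, relaxed molecules of the two sides at ωB97M-V/def2-TZVP//B3LYP-D3(BJ)/def2-SVP in the gas phase. The blind forecast of 13.0 kcal/mol for the reaction energy in electronic energy between the separate, relaxed molecules of the two sides at ωB97M-V/def2-TZVP//B3LYP-D3(BJ)/def2-SVP in the gas phase came out 2.8 kcal/mol too low.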